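Look at `O=CC[CH2:5][C:7]#[N:10]` and then at `C[C@H]1[NH:6][C@H:11]1[C:4]#[CH:2]`: these are the starting molecules of the first reaction and of the second reaction, and you read them before you do anything else.

Begin with the first one. It is an open chain of four carbons. One end is an aldehyde group, the other end is a cyano group, and two methylene groups lie between them. The labels sit at the cyano end. C5 is the methylene carbon that holds the cyano group, C7 is the cyano carbon, and N10 is the nitrogen triply bonded to C7. The aldehyde group and the methylene group next to it carry no label, and they are drawn the same on both sides of the arrow. Count the bonds to hydrogen while you are here: two on each methylene carbon and one on the aldehyde carbon, five altogether.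

The whole change is `O=CC[CH2:5][C:7]#[N:10]>>O=CC[CH2:5][N+:10]#[C-:7]`. The bond C5-C7 breaks and the bond C5-N10 forms. One bond forms and one breaks, and C5 takes part in both. The two-atom unit keeps its triple bond and turns round, and C5 ends up holding the nitrogen end of it. What is there at the end that was absent at the start? An isocyanide group: in `O=CC[CH2:5][N+:10]#[C-:7]` you see a positive formal charge on N10 and a negative one on C7. The nitrile at the start is drawn free of charges. C7, once inside the chain, is now a terminal atom bonded to N10 alone.

Now the second molecule. It is a three-membered ring of one nitrogen and two carbons, an aziridine. N6 is the ring nitrogen and bears one hydrogen of its own. C11 is a ring carbon, and it carries H11 and an ethynyl group, in which C4 is bonded to C11 and triply bonded to the terminal C2. The other ring carbon is unlabelled and carries a methyl group and a hydrogen. Count the bonds to hydrogen again: three in the methyl group, one on each ring carbon, one on N6 and one on C2, seven altogether.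

The change as drawn is `C[C@H]1[NH:6][C@H:11]1[C:4]#[CH:2]>>C[C@@H]([NH2:6])[C-:11]=[C:4]=[CH+:2]`. C11-H11 breaks, N6-H11 forms, and N6-C11 breaks. One bond forms and two break. H11 goes from carbon to the neighbouring nitrogen, and the ring opens between that same pair of atoms. C11-C4 rises to a double bond. C4 and C2, joined by a triple bond at the start, are drawn with a double bond at the end. The product `C[C@@H]([NH2:6])[C-:11]=[C:4]=[CH+:2]` is an open chain. N6 has become a primary amino group on the carbon that bears the methyl group. C11 is drawn with a negative formal charge at one end of two cumulated double bonds, and C2 with a positive formal charge at the other end.

Here is what the two drawings share. Each is a rearrangement inside one molecule; nothing is added and nothing leaves. In each, the carbon that gives up a bond stands next to a triple bond. Each gives a nitrogen atom a new bond. Each product is drawn with a pair of opposite formal charges that its starting molecule lacked. And here is where they part. The first molecule is a chain and stays a chain, while the second is a ring and ends as a chain. The first molecule contains an oxygen atom, the second contains none. The triple bond of the cyano group is still drawn triple at the end, while that of the ethynyl group is drawn double. The aziridine is drawn with two stereocentres and its product with one; the chain is drawn with none.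

Reading both drawings for the atoms that change partners, in the second reaction a hydrogen is among the atoms whose bonds form or break, in the first reaction none is; both start from one molecule and end as one.

Each barrier is counted from the minimum at the reactant end of the path; all stand at ωB97M-V/def2-TZVP on geometries from B3LYP-D3(BJ)/def2-SVP in the gas phase. Zero-point and thermal terms come from a frequency calculation at B3LYP-D3(BJ)/def2-SVP, at 298.15 K. From electronic energy to free energy, the first reaction's barrier in kcal/mol reads 58.9 (electronic energy), 56.9 (zero-point energy added), 57.0 (enthalpy), 56.9 (free energy, harmonic, 1 atm), 56.9 (free energy, low modes after Grimme, 1 M). The second reaction's barrier in kcal/mol: electronic energy 62.7; with zero-point energy 59.0; enthalpy 59.1; free energy (harmonic, 1 atm) 59.0; free energy (low modes after Grimme, 1 M) 59.0. From 1 atm to 1 M neither free-energy barrier moves: in each reaction one species becomes one saddle point. Apart from the standard state, the last step moves the first reaction's barrier by 0.0 and the second's by 0.0 kcal/mol: the low modes' treatment after Grimme.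

Set the chain that turns its cyano group round beside the ring that opens: the second reaction's barrier is the higher in both: by 3.8 kcal/mol in electronic energy and by 2.1 kcal/mol in free energy (low modes after Grimme, 1 M), a gap narrower by 1.7 kcal/mol. With the cyano carbon and nitrogen trading places on the methylene carbon, -2.0 kcal/mol is the first reaction's zero-point step; the 5,257 reactions from one molecule with no hydrogen among the atoms whose bonds form or break have a median of -1.9, with the first tenth at -3.3 and the last at -0.8 kcal/mol: it lies between the two tenths. Where the ring carbon hands its hydrogen to the ring nitrogen, the second reaction's zero-point step, -3.7 kcal/mol, lies between the first and the last tenth of the 624 reactions from one molecule, where a hydrogen goes from carbon to nitrogen: median -3.9, first and last tenth -4.9 and -3.1 kcal/mol. Now take the cyano turn and the hydrogen shift side by side, as computed: adding zero-point energy moves the second reaction's barrier by -3.7 and the first reaction's by -2.0 kcal/mol: the second reaction's step is the lower by 1.7 kcal/mol. Recall the ring carbon's bond C11-H11, which breaks: above 2,500 cm-1 the first reaction has five modes in the reactant and five at the saddle point, the second seven and six; in both the first count equals the number of bonds to hydrogen atoms; the second reaction has one such mode fewer at its saddle point and one bond to hydrogen that breaks, C11-H11; the first reaction has none fewer and none that breaks. What do the bonds to hydrogen contribute in each molecule? The calculation finds that the first reaction's zero-point step has +0.2 from the modes above 2,500 cm-1 and -2.2 kcal/mol from all other modes together, the second's -4.5 and +0.8 kcal/mol: the part of the modes above 2,500 cm-1 is the lower in the second reaction, by 4.7 kcal/mol. In your pair, a cyano group turning round on its carbon beside a hydrogen passing from carbon to nitrogen, the zero-point step is the lower where a hydrogen is among the atoms whose bonds form or break, as in 79 of 100 pairs of this kind. The modes above 2,500 cm-1 are the stretches of the bonds to hydrogen; in the second reaction the hydrogen whose bond breaks has no such stretch at the saddle point, and that stretch's zero-point energy comes off the barrier.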